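`C[C:6]([O:4][CH2:2][C:3](OC(F)(F)F)=[CH2:9])=[S:1]`

S1-C9 has to be made and O4-C2 has to be broken: find those two bonds in `C[C:6]([O:4][CH2:2][C:3](OC(F)(F)F)=[CH2:9])=[S:1]>>C[C:6](=[O:4])[S:1][CH2:9][C:3](OC(F)(F)F)=[CH2:2]`. As drawn, from left to right, this step is a concerted [3,3] rearrangement of an O-allylic thiono compound to the S-allylic thiolo compound. What are you looking at in the reactant? C6 carries a methyl group, a double bond to S1 and a single bond to O4. O4 leads on to the methylene carbon C2, and C2 is joined to C3. C3 bears a trifluoromethoxy group and a double bond to C9, which is a methylene end. What is new in the product? S1-C6 drops to a single bond and C6-O4 rises to a double bond, while C3-C9 drops to a single bond and C2-C3 rises to a double bond. S1 now bears both C6 and C9, O4 is bonded to C6 alone, and C2 has become the methylene end. And the saddle point, what do the reacting atoms do there? They form a ring of six atoms, in the chair shape. Both barriers are electronic energies in the gas phase, counted from the reactant at its lowest located minimum, on geometries from B3LYP-D3(BJ)/def2-SVP. From B3LYP-D3(BJ)/def2-SVP to ωB97M-V/def2-TZVP this step's barrier goes from 32.6 kcal/mol to 37.2 kcal/mol: by +4.6 kcal/mol. Its class, 201 steps computed alike, has a median of +5.1 kcal/mol for that change, with eight of ten from +4.1 kcal/mol to +5.8 kcal/mol: this step lies inside that span. For a next step of this class computed alike, add the class's median to its barrier at B3LYP-D3(BJ)/def2-SVP and allow 1.0 kcal/mol either way for the barrier at ωB97M-V/def2-TZVP: in the class itself that held for eight of ten or more of the steps. Taken as it is, this step's barrier at B3LYP-D3(BJ)/def2-SVP misses the one at ωB97M-V/def2-TZVP by 4.6 kcal/mol; adding the median gives 37.7 kcal/mol and leaves 0.5 kcal/mol: within the allowance. This step does not belong to the 201 steps counted.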